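`Fc1cccc(/[CH:7]=[CH:6]/[CH2:3][N:8]=[N+:2]=[N-:9])c1>>Fc1cccc([C@@H:7]([N:9]=[N+:2]=[N-:8])[CH:6]=[CH2:3])c1`

`CC(C)(C)/[CH:7]=[CH:6]/[CH2:3][N:8]=[N+:2]=[N-:9]>>CC(C)(C)[C@@H:7]([CH:6]=[CH2:3])[N:9]=[N+:2]=[N-:8]`

The pair shown is made of two reactions of a single class: from left to right as drawn, a [3,3]-sigmatropic shift of an allylic azide (Winstein rearrangement) each time.

One swap separates the pair: the group on C7 is a 3-fluorophenyl ring in the 3-fluorophenyl member and a tert-butyl group in the tert-butyl member. On the left-hand side of each reaction stands an allylic azide: the nitrogen chain N8, N2, N9 hangs from the methylene carbon C3 through N8, N9 is its free end, and C3 is joined to C6, which carries a double bond to C7. On the right-hand side stands an isomer: the nitrogen chain hangs from C7 through N9, N8 is the free end, and C6 and C3 make up a terminal vinyl group. The bond changes are alike in both reactions. The right-hand side has the new N9-C7 bond, and the N8-C3 bond is lost. C3-C6 rises to a double bond and C6-C7 drops to a single bond. On both sides the changed group sits directly on C7, an atom whose bonds change. On the left C7 is one end of the double bond; on the right it holds that group, N9 and C6.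

Lower means more negative or less positive, and a lower member is named only where the two differ by more than 1.0 kcal/mol; reactants and products keep the structures optimised at B3LYP-D3(BJ)/def2-SVP, at whichever level their energy is computed; gas phase and electronic energy are common to the four reaction energies; a reaction energy is, for both members, the difference between the reactant and the product, each at its lowest located minimum, left-hand side subtracted from right-hand side.

At B3LYP-D3(BJ)/def2-SVP the 3-fluorophenyl member shows a reaction energy of 4.3 kcal/mol, the tert-butyl member one of 0.1 kcal/mol: the tert-butyl member is lower in reaction energy by 4.2 kcal/mol.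

The 3-fluorophenyl member's reaction energy at B3LYP-D3(BJ)/def2-TZVP amounts to 4.4 kcal/mol, the tert-butyl member's to 0.7 kcal/mol; the two differ by 3.7 kcal/mol, with the tert-butyl member the lower.

Run the tert-butyl member's reaction forwards and the 3-fluorophenyl member's backwards, on paper: the energy of that exchange is the tert-butyl member's reaction energy less the 3-fluorophenyl member's.

Putting B3LYP-D3(BJ)/def2-TZVP in place of B3LYP-D3(BJ)/def2-SVP shifts the 3-fluorophenyl member's reaction energy by +0.1 kcal/mol and the tert-butyl member's by +0.6 kcal/mol; the difference was -4.2 kcal/mol and becomes -3.7 kcal/mol: a change of 0.5 kcal/mol.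

Within the class (106 counted pairs from 82 reactions), this change of level shifts a reaction energy by 0.3 kcal/mol and the difference within a pair by 0.4 kcal/mol, median sizes; in eight pairs out of ten the difference changes by at most 0.9 kcal/mol; a lower member is named at B3LYP-D3(BJ)/def2-SVP in 82 pairs; at B3LYP-D3(BJ)/def2-TZVP that member stays lower in 80, gives way in none, and the call is too close in 2; this pair was itself counted.

If the pair is a new one of this class, the difference at B3LYP-D3(BJ)/def2-TZVP can be put equal to the one at B3LYP-D3(BJ)/def2-SVP, a rule that is off by 0.9 kcal/mol or less eight times out of ten; the lower member stays the lower in 80 of 82 pairs that can be ranked; here the difference is no steadier than a single reaction energy, whose median shift is 0.3 kcal/mol against 0.4 kcal/mol; the accuracy of either level is not what these counts test.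

Held against that rule, this pair's difference changes by 0.5 kcal/mol, within the rule's 0.9 kcal/mol; at B3LYP-D3(BJ)/def2-SVP as at B3LYP-D3(BJ)/def2-TZVP, the lower reaction energy belongs to the tert-butyl member.

How often such an estimate holds was counted on some computed cases of the class; for further cases it may hold less often.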